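The 3-chlorophenyl member: `Clc1cccc([C:3]#[N+:7][O-:8])c1.CS[CH:5]=[CH2:2]>>CS[C@H:5]1[C:3](c2cccc(Cl)c2)=[N:7][O:8][CH2:2]1`

The ethyl member: `CC[C:3]#[N+:7][O-:8].CS[CH:5]=[CH2:2]>>CC[C:3]1=[N:7][O:8][CH2:2][C@@H:5]1SC`

The two reactions drawn here belong to one class: read from left to right, each is a 1,3-dipolar cycloaddition of a nitrile oxide to an alkene.

The single change between the two: the group on C3 is a 3-chlorophenyl ring in the 3-chlorophenyl member and an ethyl chain in the ethyl member. That group is bonded straight to C3, an atom that gains a bond. In the 3-chlorophenyl member the chlorine stands meta to the ring carbon attached to C3. Everything else is shared. Each nitrile oxide has the chain C3-N7-O8, with C3 triple-bonded to N7, a formal plus charge on N7 and a formal minus charge on O8. The partner in both members is one alkene: C5 double-bonded to the terminal methylene C2, with a methylsulfanyl group on C5. Two bonds form in both reactions: C3-C5 and O8-C2. No bond breaks as drawn. C5-C2 drops to a single bond, and C3-N7 is drawn triple on the left and double on the right. Each product is a neutral five-membered ring of C3, N7, O8, C2 and C5, with C2 a methylene bonded to O8 and C5 a stereocentre bearing the methylsulfanyl group.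

The two barriers have the same kind of zero: the separated molecules; one set of geometries, from B3LYP-D3(BJ)/def2-SVP, serves both levels; the kind of energy and the medium stay the same throughout: electronic energy, in the gas phase; which barrier is the lower is said only for gaps over 1.0 kcal/mol.

The 3-chlorophenyl member comes to a barrier of 20.2 kcal/mol at B3LYP/def2-SVP, the ethyl member to one of 19.0 kcal/mol; the gap is 1.2 kcal/mol, and the lower barrier is the ethyl member's.

At B3LYP-D3(BJ)/def2-SVP one finds a barrier of 11.3 kcal/mol for the 3-chlorophenyl member and of 11.1 kcal/mol for the ethyl member; with 0.2 kcal/mol between the two, the barriers are too close to call.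

The change from B3LYP/def2-SVP to B3LYP-D3(BJ)/def2-SVP moves the 3-chlorophenyl member's barrier by -8.9 kcal/mol and the ethyl member's by -7.9 kcal/mol; the ethyl member's barrier less the 3-chlorophenyl member's makes a gap of -1.2 kcal/mol before the change and of -0.2 kcal/mol after, a move of 1.0 kcal/mol.

Over 781 counted pairs, made of 884 reactions of this class, a gap moves by 0.5 kcal/mol in the median where a barrier moves by 7.6 kcal/mol (sizes alone), and by 1.2 kcal/mol or less in eight pairs of ten; among the 420 pairs with a called gap at B3LYP/def2-SVP the order is the same at B3LYP-D3(BJ)/def2-SVP for 353, the other way round for 8 and too close to call for 59; the count takes in this pair too.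

With a further pair of the class in view, carry the gap over from B3LYP/def2-SVP to B3LYP-D3(BJ)/def2-SVP unchanged and allow 1.2 kcal/mol, which covers eight cases of ten; against a gap's 0.5 kcal/mol, a barrier's own median move is 7.6 kcal/mol: twice as much or more; the 1.2 kcal/mol comes from the spread of the gaps' moves and says nothing of the error of either level.

With 1.0 kcal/mol, the move of this pair's gap lies within the allowance of 1.2 kcal/mol; the order of the two is called at B3LYP/def2-SVP and too close to call at B3LYP-D3(BJ)/def2-SVP.

How often such an estimate holds was counted on some computed cases of the class; for further cases it may hold less often.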